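`[H]/[O+]=[C:8](\[C@H](C)O)[NH:1][O-:5].[H][H]`

Three bonds carry the step as drawn: O5-Ha forms, C8-Hb forms, and Ha-Hb breaks. The partners are `[H]/[O+]=[C:8](\[C@H](C)O)[NH:1][O-:5]` and dihydrogen, `[H][H]`. In the former, C8 bears a protonated oxygen with a formal positive charge, a hydroxyethyl group and the nitrogen N1; N1 in turn carries O5, which is drawn with a formal negative charge. The two ends that take up the hydrogen atoms are thus separated by one atom, N1. One hydrogen, Hb, goes to carbon and the other, Ha, goes to oxygen, and the product is the neutral `CC(O)[CH:8](O)[NH:1][OH:5]`. At the saddle point the reacting atoms form a ring of five atoms: C8, N1, O5, Ha and Hb.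

The saddle point and the minima on both sides were optimised at B3LYP-D3(BJ)/def2-SVP in the gas phase; the other levels considered are single points on those geometries. For a review of this case the open matter is one of numbers. How high is the barrier to splitting dihydrogen across C8 and O5? How much does that number move when the level is changed, and in which direction?

A convention is needed at this point: what follows is electronic energy at B3LYP-D3(BJ)/def2-SVP in the gas phase wherever nothing else is named, with each barrier counted from the separated molecules.

The shifts are taken up one level after another, beginning with the level that keeps the basis set of the optimisation. Here, in electronic energy in the gas phase, the change from B3LYP-D3(BJ)/def2-SVP to B3LYP/def2-SVP//B3LYP-D3(BJ)/def2-SVP raises the barrier, counted from the separated molecules, by 3.0 kcal/mol. Next comes a level with a different basis set: in electronic energy in the gas phase, the change from B3LYP-D3(BJ)/def2-SVP to M06-2X/def2-TZVP//B3LYP-D3(BJ)/def2-SVP raises the barrier, counted from the separated molecules, by 5.1 kcal/mol. For the remaining level, in electronic energy in the gas phase, the change from B3LYP-D3(BJ)/def2-SVP to ωB97M-V/def2-TZVP//B3LYP-D3(BJ)/def2-SVP raises the barrier, counted from the separated molecules, by 2.8 kcal/mol.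

What these shifts describe is this one saddle point at these levels, and nothing beyond it is shown. As for the barriers themselves, in the same order of levels, on the geometries optimised at B3LYP-D3(BJ)/def2-SVP, the saddle point's and those of the minima on both sides, the barrier in electronic energy above the separated molecules in the gas phase comes to 18.8 kcal/mol at B3LYP-D3(BJ)/def2-SVP, 21.8 kcal/mol at B3LYP/def2-SVP, 23.9 kcal/mol at M06-2X/def2-TZVP and 21.5 kcal/mol at ωB97M-V/def2-TZVP.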